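`COC(=O)[N:7]=[N+:4]=[N-:8].C=CC[CH:5]=[CH2:9]>>C=CC[C@@H:5]1[N:8]=[N:4][N:7](C(=O)OC)[CH2:9]1`

`COC(=O)[N:7]=[N+:4]=[N-:8].C[CH:5]=[CH2:9]>>COC(=O)[N:7]1[N:4]=[N:8][C@H:5](C)[CH2:9]1`

One class holds both reactions shown: taken from left to right as drawn, either one is a 1,3-dipolar cycloaddition of an azide to an alkene.

Same in both: the azide on the left-hand side, a chain of N7, N4 and N8 with the methyl ester group on N7, and an alkene partner whose C5 is double-bonded to the terminal methylene carbon C9. In the allyl member, the azide's partner is an open-chain diene with two terminal double bonds, and only the one between C5 and C9 carries labels. In the methyl member, the partner is propene. The right-hand side of each member is a single molecule, built on a five-membered ring of N7, N4, N8, C5 and C9. Two new bonds appear there: N7-C9 forms and N8-C5 forms. As drawn, neither member has a bond that is gone entirely, but N7-N4 drops to a single bond and C9-C5 drops to a single bond. The one changed group is the one on C5: allyl in the allyl member, methyl in the methyl member. On both sides, it is bonded directly to C5, an atom whose bonds change. C5 is an alkene carbon on the left and the ring carbon bonded to N8 on the right.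

Reaction energies are ranked with their signs, the more negative being the lower, and not ranked at 1.0 kcal/mol or less apart; what is compared throughout is the electronic reaction energy in the gas phase; either member's reaction energy is a difference between the separate, relaxed molecules of the two sides: right-hand side less left-hand side; structures are not part of the comparison: reactants and products are those optimised at B3LYP-D3(BJ)/def2-SVP for both levels.

Taken at B3LYP-D3(BJ)/def2-SVP, the reaction energy is -31.4 kcal/mol in the allyl member's case and -30.3 kcal/mol in the methyl member's: the allyl member is lower in reaction energy by 1.1 kcal/mol.

The allyl member's reaction energy at B3LYP-D3(BJ)/def2-TZVP amounts to -24.8 kcal/mol, the methyl member's to -24.0 kcal/mol; with a difference of 0.8 kcal/mol no lower member is named.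

Subtracting the allyl member's reaction energy from the methyl member's gives the energy of a formal exchange: the methyl member's reaction forwards, the allyl member's backwards.

As the level changes, the allyl member's reaction energy shifts by +6.6 kcal/mol, the methyl member's by +6.3 kcal/mol: the difference goes from +1.1 kcal/mol to +0.8 kcal/mol, a change of 0.3 kcal/mol.

The count for this class covers 490 pairs built from 505 reactions: one reaction energy shifts by 6.8 kcal/mol and a pair's difference by 0.4 kcal/mol (median sizes); in eight pairs out of ten the difference changes by 0.9 kcal/mol at most; 350 pairs can be ranked at B3LYP-D3(BJ)/def2-SVP, and at B3LYP-D3(BJ)/def2-TZVP the ranking is unchanged in 299, reversed in 1 and lost, as too close, in 50; this pair was itself counted.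

For one more pair from the class, the difference at B3LYP-D3(BJ)/def2-SVP serves as the estimate at B3LYP-D3(BJ)/def2-TZVP, to within 0.9 kcal/mol eight times out of ten; the lower member stays the lower in 299 of 350 pairs that can be ranked; the 0.4 kcal/mol of a difference compares with 6.8 kcal/mol for a reaction energy on its own: at least double; whether either level is right in itself, these counts do not say.

This pair's own difference changes by 0.3 kcal/mol between the two settings, within the rule's 0.9 kcal/mol; the allyl member lies lower at B3LYP-D3(BJ)/def2-SVP, while at B3LYP-D3(BJ)/def2-TZVP no lower member can be named.

How often such an estimate holds was counted on some computed cases of the class; for further cases it may hold less often.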